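In `O=[C:10]1[O:11][C@@H:1]2[CH:6]=[CH:9][C@@:8]1(C(F)(F)F)[C:2](C(F)(F)F)=[CH:4]2>>O=[C:10]=[O:11].FC(F)(F)[c:8]1[cH:9][cH:6][cH:1][cH:4][c:2]1C(F)(F)F`, C8-C10 and C1-O11 have to break, and no bond between atoms not yet joined has to be made. The starting material is a single molecule in which two carbons, C1 and C8, are linked three ways. One link runs through a cyclic ester: C8 is joined to the carbonyl carbon C10, C10 to the ring oxygen O11, and O11 to C1. A second link runs from C8 through C9 and C6 to C1, with a double bond between C9 and C6. The third runs from C8 through C2 and C4 to C1, with a double bond between C2 and C4. C8 carries a trifluoromethyl group, and so does its neighbour C2, while C1, C4, C6 and C9 carry one hydrogen each. C10 and O11 leave with the carbonyl oxygen as carbon dioxide, in which O11-C10 gains double-bond character. The other product is a benzene ring of six carbon atoms. In that ring C8-C9, C8-C2, C6-C1 and C1-C4 gain double-bond character, while C9-C6 and C2-C4 give up some of theirs. C1 now bears a hydrogen as its one substituent, and C8 a trifluoromethyl group as its one substituent.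

A card (the numbers of one class's reactions, counted together) of this reaction's class rests on 30 reactions that we have computed ourselves; each is, as drawn, a retro-Diels-Alder loss of carbon dioxide from the bicyclic adduct of a 2-pyrone and an alkyne; all of them start from the adduct of a 2-pyrone with one group at position 3, and a terminal alkyne; they have 16 to 22 non-hydrogen atoms in all. Electronic energies throughout, at ωB97M-V/def2-TZVP//B3LYP-D3(BJ)/def2-SVP in the gas phase; barriers are measured from the minimum at the reactant end of the path. Eight of ten barriers of the card lie between 17.3 kcal/mol and 20.0 kcal/mol; the median is 18.9 kcal/mol. The card checks itself: one member is left out and estimated by the median of the rest, and so each in turn; the mean miss is 0.7 kcal/mol, and 97% of the members are met within two kcal/mol. For this reaction the estimate, the median of the other members, is 18.8 kcal/mol. The calculation on this reaction itself puts the barrier at 20.0 kcal/mol. Among the card's barriers this one lies at the upper edge of the span that holds eight of ten, within 0.1 kcal/mol of that end. At 1.2 kcal/mol too low, the estimate's miss is larger than the card's mean error of 0.7 kcal/mol. At the saddle point, for C8-C10 eight of ten of the card's reactions have 1.76 Å to 1.84 Å, the card estimates 1.79 Å, and the calculation gives 1.83 Å; for C1-O11 eight of ten of the card's reactions have 1.86 Å to 1.92 Å, the card estimates 1.90 Å, and the calculation gives 1.88 Å.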